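Bonds to make and break in `C/[C:3](=[CH:6]/[C:5](C1OCCO1)=[O:8])[O:9][CH:7]=O>>C[C:3](/[CH:6]=[C:5](/C1OCCO1)[O:8][CH:7]=O)=[O:9]`: O8-C7 forms, O9-C7 breaks, and the formyl carbon C7, with its hydrogen and its doubly bound oxygen, passes from O9 to O8. Now the reactant as drawn. C3 carries a methyl group and O9, and it is double-bonded to C6. C6 bears one hydrogen and links on to the ketone carbon C5. C5 has O8 as its carbonyl oxygen and carries a five-membered ring with two ring oxygens, attached through the ring carbon that lies between those two oxygens. O9 stands between C3 and C7, which makes the formyl group an ester on an enol oxygen. Along the chain O8, C5, C6, C3, O9 the two oxygens stand at the ends, and C7 is bound to O9 alone. Within that chain, C3-O9 rises to a double bond, C6-C3 drops to a single bond, C5-C6 rises to a double bond and O8-C5 drops to a single bond. In the product, C3 is a ketone carbon with O9 as its carbonyl oxygen, and C5 is an enol carbon whose oxygen O8 bears the formyl group.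

This reaction's class has a card (a summary in numbers, counted over reactions of one class), which rests on 38 reactions of our own computing; each is, as drawn, a 1,5-shift of an acyl group between the two oxygens of an enol ester of a 1,3-dicarbonyl compound; these reactions all start from an enol formate, acetate or other ester formed at the acetyl group of a 1,3-diketone, or an enol acetate formed at the formyl group of a 3-oxoaldehyde; in all they have 9 to 13 non-hydrogen atoms. All energies here are electronic, at ωB97M-V/def2-TZVP//B3LYP-D3(BJ)/def2-SVP in the gas phase, and a barrier is measured from the minimum at the reactant end of the path. With 14.3 kcal/mol as their median, eight of ten of the card's barriers fall between 11.6 kcal/mol and 15.7 kcal/mol. On its own members, one left out at a time, the card's estimate errs by 1.5 kcal/mol on the mean and stays within two kcal/mol for 71% of them. The estimate for this reaction is 14.4 kcal/mol: the median of the members beside it. This reaction's own calculation finds a barrier of 12.6 kcal/mol. Held against the range that eight in ten of the card's barriers fill, this barrier lies inside it. 1.8 kcal/mol too high: so the estimate came out, a miss about as large as the card's mean error of 1.5 kcal/mol. At the saddle point, for O8-C7 eight of ten of the card's reactions have 1.67 Å to 1.77 Å, the card estimates 1.74 Å, and the calculation gives 1.68 Å; for O9-C7 eight of ten of the card's reactions have 1.67 Å to 1.78 Å, the card estimates 1.74 Å, and the calculation gives 1.68 Å.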